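`C[Se@@:8]([CH2:4][C:1](c1ncco1)=[CH2:9])=[O:7]>>C[Se:8][O:7][CH2:9][C:1](c1ncco1)=[CH2:4]`

`C[Se@@:8]([CH2:4][C:1](c1ccncc1)=[CH2:9])=[O:7]>>C[Se:8][O:7][CH2:9][C:1](c1ccncc1)=[CH2:4]`

The two reactions shown share their class: either one, taken from left to right as drawn, is a [2,3]-sigmatropic rearrangement of an allylic sulfoxide or selenoxide (the Mislow-Evans type).

The same frame runs through the oxazol-2-yl member and the 4-pyridyl member: a methyl group on Se8 and a chain of three carbons, C4, C1 and C9. On the left-hand side of each, Se8 carries O7 by a double bond and is joined to C4; C4 is joined to C1 by a single bond, and C1 to the end methylene C9 by a double bond. On the right-hand side of each, O7 stands between Se8 and C9, and C4 is the end methylene. The new bond is C9-O7, and C4-Se8 is gone. C1-C4 rises to a double bond, C9-C1 drops to a single bond, and Se8-O7 drops to a single bond. The one group that is changed is the ring on C1: the oxazol-2-yl member carries a five-membered oxazol-2-yl ring there, joined through its carbon between nitrogen and oxygen, and the 4-pyridyl member a six-membered 4-pyridyl ring, joined through the carbon opposite its nitrogen. On both sides that ring stands on C1, itself an atom whose bonds change, with C4 and C9 next to it; Se8 and O7 lie further off.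

Two reaction energies within 1.0 kcal/mol of each other are too close to call; otherwise the more negative one is named as the lower; neither kind of energy has structures of its own: structures and harmonic frequencies are those of B3LYP-D3(BJ)/def2-SVP; the reaction energies compared come from the single level B3LYP-D3(BJ)/def2-SVP, for the gas phase; one definition serves both members: right-hand side less left-hand side, taken between the reactant and the product, each at its lowest located minimum; each free energy is that of ideal gases at 1 atm and 298.15 K.

In electronic energy, -16.6 kcal/mol is computed as the reaction energy of the oxazol-2-yl member, -18.1 kcal/mol as that of the 4-pyridyl member: the 4-pyridyl member is lower in reaction energy by 1.5 kcal/mol.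

The oxazol-2-yl member has a reaction energy of -15.3 kcal/mol in free energy, the 4-pyridyl member one of -17.5 kcal/mol: a difference of 2.2 kcal/mol, and the 4-pyridyl member lies lower.

The difference, the 4-pyridyl member's reaction energy less the oxazol-2-yl member's, is itself a reaction energy: that of a formal exchange, the 4-pyridyl member's reaction run forwards and the oxazol-2-yl member's run backwards.

The step from electronic energy to free energy changes the reaction energy of the oxazol-2-yl member by +1.3 kcal/mol and that of the 4-pyridyl member by +0.6 kcal/mol; the difference between the two changes by 0.7 kcal/mol, from -1.5 kcal/mol to -2.2 kcal/mol.

From 59 reactions of this class 66 pairs were formed and counted: signs aside, the median is 0.5 kcal/mol for a reaction energy's shift and 0.5 kcal/mol for a difference's change, and 0.9 kcal/mol bounds the change in eight pairs out of ten; for the 39 pairs that can be ranked in electronic energy, the ranking in free energy is the same in 33, reversed in none and too close to call in 6; the pairs counted for the class include this pair.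

Looking ahead to the next pair of this class, carry the difference in electronic energy over unchanged; eight times out of ten the difference in free energy lies within 0.9 kcal/mol of that; of the 39 ranked pairs the ranking survives in 33; here the difference is no steadier than a single reaction energy, whose median shift is 0.5 kcal/mol against 0.5 kcal/mol; the counts compare one setting with the other and give no verdict on the harmonic treatment.

Carried over unchanged, this pair's difference would be off by 0.7 kcal/mol, within the 0.9 kcal/mol allowed; the ranking is the same both times: the 4-pyridyl member lies lower in electronic energy and in free energy.

How often such an estimate holds was counted on some computed cases of the class; for further cases it may hold less often.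

On the same geometries the more reliable ωB97M-V/def2-TZVP gives electronic reaction energies of -12.0 kcal/mol for the oxazol-2-yl member and -14.1 kcal/mol for the 4-pyridyl member.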